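`CC[B:2](CC)[CH2:7][C:1](COC(C)=O)=[O:4]`

Let me read the structures as drawn. B2 carries two ethyl groups, and its third bond goes to C7. C7 is a methylene carbon joined to C1. C1 is the carbonyl carbon and O4 is its oxygen. C1 also bears a methylene group that leads on to the ester group. Those are the neighbours of the reacting atoms.

Here is the reaction: `CC[B:2](CC)[CH2:7][C:1](COC(C)=O)=[O:4]>>CC[B:2](CC)[O:4][C:1](COC(C)=O)=[CH2:7]`. I can read the change straight off the drawing. B2-O4 forms and B2-C7 breaks. C1-O4 drops to a single bond and C7-C1 rises to a double bond. The two ethyl groups stay on boron. The step drawn here, read from left to right, is a 1,3-shift of boron from carbon to oxygen in an alpha-boryl ketone.

What would the structures alone lead one to think? The forecaster reasoned that a lone pair on O4 could reach the empty orbital on B2. It expected B2-O4 to change before B2-C7, since that contact could start before any bond had to break. The forecaster pictured both changes coupled through a single transition state with no intermediate. The forecaster reasoned that the new boron-oxygen bond would be strong and the old carbon-boron bond weak, so the step should run strongly downhill. It expected an early transition state resembling the reactant, since the reacting atoms should already be pre-organized. The forecaster guessed a figure for the barrier from those same two features.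

Now I turn to the calculation. Unless something else is named, barriers are counted from the minimum at the reactant end of the path and given in electronic energy, in the gas phase, at B3LYP-D3(BJ)/def2-SVP. The bond orders are of Wiberg's kind, in the IAO basis.

Where does the transition state lie? 39% of the stretch of the path in which the bonds change lies before the transition state. I look at B2 and its two neighbours, O4 and C7. 39% into the stretch of the path in which the bonds change, the electronic energy at B3LYP-D3(BJ)/def2-SVP in the gas phase stands at 10.0 kcal/mol above the minimum at the reactant end of the path; B2-O4 is 1.57 Å long (bond order 0.72), B2-C7 is 1.90 Å long (0.55). At the transition state, B2-C7 is less advanced than B2-O4. As for the position of the transition state, the blind forecast that the transition state would be early does not hold: early or late is judged here by the bond orders: on average the two forming and breaking bonds have come 51% of their way at the transition state (early under 40%, late over 60%), which makes it central; the place on the way, in per cent of the stretch, is a second measure.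

Next I take each drawn bond on its own. B2-O4 reaches half of its change at 33% of the stretch of the path in which the bonds change. B2-C7 reaches half of its change at 41% of that stretch. On the sequence, the blind forecast that B2-O4 would change before B2-C7 along the path has the numbers leaning in its favour: they put B2-O4 ahead, though not by enough on every measure for a firm call.

How high is the climb to the transition state? The calculation gives an 8.2 kcal/mol barrier above the minimum at the reactant end of the path, in electronic energy at ωB97M-V/def2-TZVP//B3LYP-D3(BJ)/def2-SVP in the gas phase. Beside it stands a 10.0 kcal/mol barrier above the minimum at the reactant end of the path, in electronic energy at B3LYP-D3(BJ)/def2-SVP in the gas phase. The blind forecast of 14.0 kcal/mol for the barrier in electronic energy above the minimum at the reactant end of the path at B3LYP-D3(BJ)/def2-SVP in the gas phase proved 4.0 kcal/mol too high. The blind forecast that the path would run in one stage holds: the path runs in one stage.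

Past the saddle I keep my eye on B2-C7 and B2-O4. 75% into the stretch of the path in which the bonds change, the electronic energy at B3LYP-D3(BJ)/def2-SVP in the gas phase stands at 7.1 kcal/mol below the minimum at the reactant end of the path; B2-O4 is 1.41 Å long (bond order 1.00), B2-C7 is 2.70 Å long (0.03). At 75% of that stretch the path is not yet at its end: the energy there lies 8.6 kcal/mol above the minimum at the product end of the path. The whole step has a reaction energy that comes to -15.7 kcal/mol between the minima at the two ends of the path, in electronic energy at B3LYP-D3(BJ)/def2-SVP in the gas phase.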